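Look at what sits on or next to the reacting atoms in `C[C:7]#[N+:6][CH2-:1].COC[C:3]#[N:4]>>COC[C:3]1=[N:4][CH2:1][N:6]=[C:7]1C`. As drawn, from left to right, this step is a 1,3-dipolar cycloaddition of a nitrile ylide to a nitrile. What do you find on the ylide? C7 carries a methyl group and is triple-bonded to N6, which bears the formal plus charge; N6 is joined to C1, a methylene end with the formal minus charge. And on the nitrile? You see C3 carrying a methoxymethyl group, with its triple bond to N4. Now the product side. Which bonds are new? You find two: C7-C3 forms between the two carbons, and C1-N4 forms between the methylene end and the nitrile nitrogen. What is gone? No link between two atoms is lost outright; C3-N4 is drawn as a double bond in the product, and the carbon-nitrogen triple bond of the ylide is drawn double too. The product is a neutral ring of five atoms, in which C1 stands between the two nitrogens. All energies are electronic energies in the gas phase; reaction energies are differences between the separate, relaxed molecules of the two sides; both levels are run on one set of geometries, from B3LYP-D3(BJ)/def2-SVP. The reaction energy of this step is -63.7 kcal/mol at M06-2X/def2-TZVP, -67.7 kcal/mol at ωB97M-V/def2-TZVP, a shift of -4.0 kcal/mol. In this class, with 39 steps counted, shifts run from -4.1 kcal/mol to -3.3 kcal/mol in eight cases of ten, with a median of -3.8 kcal/mol; this step is among those counted and lies inside that span. For a further step of this class, take 3.8 kcal/mol off the value at M06-2X/def2-TZVP, and the result estimates its reaction energy at ωB97M-V/def2-TZVP, usually to within 0.5 kcal/mol, that span's farthest reach from its median; the margin tells how well the one level can stand in for the other in this class, not how accurate either is. Worked on this step, -63.7 kcal/mol less 3.8 kcal/mol makes -67.5 kcal/mol; the value computed at ωB97M-V/def2-TZVP is -67.7 kcal/mol; the difference, 0.2 kcal/mol, is inside the margin.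

How often such an estimate holds was counted on some computed cases of the class; for further cases it may hold less often.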